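The first thing the forecaster thought of on seeing the structures was the central carbon of the ketene. The reaction as drawn is `O=[C:7]=[C:2](F)F.[CH:4]#[CH:1]>>O=[C:7]1[C:2](F)(F)[CH:1]=[CH:4]1`. As drawn, from left to right, this step is a [2+2] cycloaddition of a ketene with an alkyne to a cyclobutenone. Partner A is `O=[C:7]=[C:2](F)F`, which bears C2 and C7, and partner B is `[CH:4]#[CH:1]`, which bears C1 and C4.

What has to change? Two bonds form, C2-C1 and C7-C4, and the product as drawn holds a ring of four carbon atoms. C2-C7 drops to a single bond, and the triple bond of partner B becomes a double bond. C2 keeps both of its fluorines, and C7 keeps its oxygen.

How might the step look to someone holding only these drawings? The forecaster reasoned that C7 would carry an empty orbital open to attack by the alkyne. The alkyne should then lean onto C7, and C2 should swing in only as the ketene bent. The forecaster expected C7-C4 to be well on its way at the transition state, with C2-C1 lagging and the ring still open at that corner. The forecaster thought that the two fluorines would sharpen the electrophilic character of C7. Acetylene would be a poor nucleophile with a stiff pi system, and that should keep the barrier up. The triple bond was thought to be only partly weakened at the transition state, and the ketene would be only partly bent. The forecaster concluded that the transition state would stand centrally between the separated molecules and the product.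

How high is the climb? Unless something else is named, an energy here is an electronic energy at ωB97M-V/def2-TZVP on geometries from B3LYP-D3(BJ)/def2-SVP in the gas phase, and a barrier is counted from the separated molecules. Over the whole step there is a reaction energy in electronic energy between the separate, relaxed molecules of the two sides at ωB97M-V/def2-TZVP//B3LYP-D3(BJ)/def2-SVP in the gas phase that comes to -72.0 kcal/mol. For the way up to the saddle point, the calculation gives a barrier in electronic energy above the separated molecules at ωB97M-V/def2-TZVP//B3LYP-D3(BJ)/def2-SVP in the gas phase that comes to 11.1 kcal/mol. The blind forecast of 27.0 kcal/mol for the barrier in electronic energy above the separated molecules at ωB97M-V/def2-TZVP//B3LYP-D3(BJ)/def2-SVP in the gas phase lies 15.9 kcal/mol over the calculated value.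

Which pairing of frontier orbitals lies closer? The gap from the HOMO of partner A to the LUMO of partner B at B3LYP-D3(BJ)/def2-SVP, 7.6 eV, is larger than the gap from the HOMO of partner B to the LUMO of partner A at B3LYP-D3(BJ)/def2-SVP, 5.2 eV.

What do the two new bonds measure at the saddle point? On the carbonyl side, the optimised structure has C7-C4 measuring 1.95 Å at the transition state. The forecast of 1.85 Å for C7-C4 is 0.10 Å shorter than the calculated value and counts as a hit. At the fluorinated corner, it has C2-C1 measuring 2.75 Å. The forecast of 2.50 Å for C2-C1 is 0.25 Å shorter than the calculated value. The finished ring ends with C7-C4 measuring 1.50 Å at the product end of the path and C2-C1 measuring 1.52 Å.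

How far along is the system at that point? The bond orders are of Wiberg's kind, in the IAO basis and the charges are IAO charges, at B3LYP-D3(BJ)/def2-SVP. The saddle point shows C7-C4 with a bond order of 0.36 at the transition state and C2-C1 with a bond order of 0.11. The two old multiple bonds appear as C2-C7 with a bond order of 1.44 and C4-C1 with a bond order of 2.55. C7-C4 has made 35% of its change in bond order, and C2-C1 has made 11% of its change in bond order. On average the two forming bonds stand at 23% of their change in bond order. At the transition state, C7-C4 is further along than C2-C1, and the structure has a synchronicity of 0.49 at the transition state. The path runs in one stage. Charge has crossed between the molecules as well: partner B has given up 0.18 e of charge at the transition state, and partner A has taken up 0.18 e of charge at the transition state. The blind forecast that the transition state would be central does not hold: the transition state is early.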